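`c1cc([CH2:10]/[CH:7]=[CH:2]\[CH:11]=[CH:5]/[CH:4]=[CH2:1])co1>>c1cc(/[CH:10]=[CH:7]/[CH:2]=[CH:11]\[CH:5]=[CH:4]/[CH3:1])co1`

`C1CC([CH2:10]/[CH:7]=[CH:2]\[CH:11]=[CH:5]/[CH:4]=[CH2:1])C1>>C1CC(/[CH:10]=[CH:7]/[CH:2]=[CH:11]\[CH:5]=[CH:4]/[CH3:1])C1`

Each of the two reactions drawn here, read from left to right, is a [1,7]-sigmatropic hydrogen shift.

A single group separates the two reactants: the group on C10 is a 3-furyl ring in the 3-furyl member and a cyclobutyl ring in the cyclobutyl member. The furyl ring has five atoms, four carbons and one oxygen, and it is joined to the chain through a carbon that has no bond to the oxygen. The cyclobutyl ring has four carbons. Each reactant otherwise consists of an open chain of seven carbons, running C10, C7, C2, C11, C5, C4, C1. C10 is a saturated carbon that carries H10, double bonds stand at C7-C2, C11-C5 and C4-C1, and C1 is a methylene end. In both reactions the H10-C10 bond breaks and the H10-C1 bond forms. C7-C2, C11-C5 and C4-C1 each drop to a single bond, while C10-C7, C2-C11 and C5-C4 each rise to a double bond. The group that differs stands directly on C10, an atom of the breaking bond. The products are conjugated trienes: C1 is a methyl carbon at one end of the chain, and C10, doubly bonded to C7, carries the ring at the other.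

For either member a barrier is the height above the reactant at its lowest located minimum; electronic energy and the gas phase hold for every barrier here; both levels are asked on one set of geometries, optimised at B3LYP-D3(BJ)/def2-SVP; gaps of 1.0 kcal/mol or less are left uncalled.

At B3LYP/def2-SVP the barrier is 21.4 kcal/mol for the 3-furyl member and 23.0 kcal/mol for the cyclobutyl member: the 3-furyl member has the lower one, by 1.6 kcal/mol.

At B3LYP-D3(BJ)/def2-SVP one finds a barrier of 18.8 kcal/mol for the 3-furyl member and of 20.7 kcal/mol for the cyclobutyl member, a gap of 1.9 kcal/mol with the 3-furyl member as the lower.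

The 3-furyl member's barrier moves by -2.6 kcal/mol from B3LYP/def2-SVP to B3LYP-D3(BJ)/def2-SVP, the cyclobutyl member's by -2.3 kcal/mol; the cyclobutyl member's barrier less the 3-furyl member's makes a gap of +1.6 kcal/mol before the change and of +1.9 kcal/mol after, a move of 0.3 kcal/mol.

Taking the counted pairs of the class together, 164 pairs of 66 reactions, the median size of a barrier's move is 2.3 kcal/mol, that of a gap's move 0.3 kcal/mol; 0.5 kcal/mol or less holds for eight of ten gaps; of the 94 pairs whose gap is called at B3LYP/def2-SVP, the order is kept at B3LYP-D3(BJ)/def2-SVP by 88, turned round by 1 and too close to call for 5; this pair is among those counted.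

When a further pair of the class is taken up, take the gap at B3LYP/def2-SVP as the estimate of the gap at B3LYP-D3(BJ)/def2-SVP, usually to within 0.5 kcal/mol; a barrier by itself moves by 2.3 kcal/mol in the median, at least twice as far as a gap (0.3 kcal/mol); these numbers are on the change of level alone, not on how true either level is.

This pair's gap moves by 0.3 kcal/mol, within the 0.5 kcal/mol that eight of ten keep; the 3-furyl member has the lower barrier at B3LYP/def2-SVP and at B3LYP-D3(BJ)/def2-SVP alike: the order holds.

How often such an estimate holds was counted on some computed cases of the class; for further cases it may hold less often.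

With the geometries unchanged, a better level, ωB97M-V/def2-TZVP, gives barriers of 26.0 kcal/mol for the 3-furyl member and 26.9 kcal/mol for the cyclobutyl member. By those values the two barriers are too close to rank.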